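`O=[C:3]=[CH:7]Br.C1CO[CH:1]=[CH:9]C1`

The bonds to be made and broken lie among four carbon atoms, C3, C7, C1 and C9, in this reaction: `O=[C:3]=[CH:7]Br.C1CO[CH:1]=[CH:9]C1>>O=[C:3]1[C@H:7](Br)[C@@H:1]2OCCC[C@H:9]12`.

As drawn, from left to right, this step is a [2+2] cycloaddition of a ketene with an alkene to a cyclobutanone.

What are the two molecules? The ketene `O=[C:3]=[CH:7]Br` is an open chain: an oxygen is doubly bonded to C3, and C3 is doubly bonded to C7. The alkene `[CH:9]1=[CH:1]OCCC1` is a six-membered ring of five carbons and one oxygen. Its one double bond joins C1 and C9, and three methylene groups in a row link C9 around the ring to the oxygen.

What sits at each of the four carbons? C3 bears the oxygen of the ketene and no hydrogen. C7 bears a bromine and one hydrogen. C1 bears the ring oxygen and one hydrogen. C9 bears a ring methylene group and one hydrogen.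

Which bonds change? Two bonds form, and each joins a carbon of the ketene to a carbon of the alkene. C7-C1 forms, which links the bromine-bearing carbon to the carbon bearing the ring oxygen. C3-C9 forms, which links the carbon bearing the ketene oxygen to the carbon bearing the methylene group. C7-C3 drops to a single bond, and so does C9-C1. No bond breaks outright, and every atom of both molecules stands in the product.

What is new in the product? A four-membered ring of C3, C7, C1 and C9 now shares the C9-C1 bond with the six-membered ring. C3 is a ketone carbon within the new ring. C7 holds its bromine and hydrogen, C1 its ring oxygen and hydrogen, and C9 its methylene group and hydrogen, and all three are drawn as stereocentres.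

In this class two molecules meet at the saddle point; level, geometries and harmonic frequencies: B3LYP-D3(BJ)/def2-SVP; ideal gases, 298.15 K, 1 atm each; barriers count from the separated molecules.

The Gibbs free energy of activation is the electronic barrier plus the changes in zero-point energy and thermal enthalpy, plus the entropy term, which is minus the temperature times the change in entropy.

3.6 kcal/mol in electronic energy, 18.7 kcal/mol in free energy: a correction of +15.1 kcal/mol.

By itself the entropy term is +14.0 kcal/mol: two molecules that moved freely are one unit at the saddle point, and that motion is now vibration.

Four in five of 86 counted reactions of the class show a correction from +12.9 kcal/mol to +14.9 kcal/mol, median +14.1 kcal/mol; here it lies over that range.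

What to try on a further reaction of the class: add 14.1 kcal/mol, allow a margin of 1.2 kcal/mol; at least four cases in five stayed inside that.

For this reaction the sum is 17.7 kcal/mol, the computed barrier 18.7 kcal/mol: a gap of 1.0 kcal/mol, inside the margin; the margin is the longer of that range's two sides from the median, so a reaction beyond the end nearer the median can still lie inside it.

How often such an estimate holds was counted on some computed cases of the class; for further cases it may hold less often.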